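The problem as it is set. Take `C=CC(=O)[N:8]=[CH2:5].[OH2:1]>>C=CC(=O)[N:8]([OH:1])[CH3:5]`: water adds to the carbon-nitrogen double bond so that its oxygen lands on nitrogen and one of its hydrogens lands on carbon. How high is the barrier, and what are the lengths of C5-H1, N8-O1 and O1-H1 at the transition state? On the convention of the answer: barriers are counted from the separate reactants, each as the data set optimised it on its own; unless something else is named they are given in electronic energy, in the gas phase, at B3LYP-D3/TZVP. The RGD1 data set gives the energies, at B3LYP-D3/TZVP; ours, on the set's geometries, are the bond orders and charges, at B3LYP-D3(BJ)/def2-SVP; the set assigned the saddle point to this reaction with a trained classifier, and it reports no path followed from it at a DFT level.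

I read the structures. One reactant is `C=CC(=O)[N:8]=[CH2:5]`, the other is `O`. N8 carries an acyl group with a vinyl group on its carbonyl carbon. C5 is a methylene end, double-bonded to N8. The product is `C=CC(=O)N(C)O`.

Which bonds change? I compare the drawn pictures. C5-H1 forms. N8-O1 forms. O1-H1 breaks. C5-N8 drops to a single bond. That is the full list, and I commit to it.

What kind of transition state? The reacting atoms are C5, N8, O1 and H1. They make a ring of four atoms. No second water molecule is there to hand the hydrogen over.

How high should the barrier be? The forecaster reasoned that the addition runs against the polarity of the double bond. It reasoned that C5 is the electron-poor end, and that H1 would therefore arrive at the mismatched atom. It thought that O1 would have to bind a nitrogen depleted by the carbonyl and vinyl groups, and that the resulting nitrogen-oxygen bond would be weak. The forecaster argued that the small ring would force an awkward place on the migrating hydrogen. It expected a barrier above that of the normal mode of water addition.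

For this case the calculation gives a 78.0 kcal/mol barrier in electronic energy at B3LYP-D3/TZVP in the gas phase (above the separate reactants, each as the data set optimised it on its own). On the height: the blind forecast of 52.0 kcal/mol for the barrier in electronic energy at B3LYP-D3/TZVP in the gas phase (above the separate reactants, each as the data set optimised it on its own) came out 26.0 kcal/mol too low.

What about the other side of the hill? The calculation gives a reaction energy in electronic energy at B3LYP-D3/TZVP in the gas phase (between the molecules of the two sides, each as the data set optimised it on its own) that comes to 11.8 kcal/mol. For the way back it gives a reverse barrier of 66.2 kcal/mol in electronic energy at B3LYP-D3/TZVP in the gas phase (above the product as the data set optimised it on its own).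

Now the geometry, beginning with the hydrogen. The forecaster pictured H1 roughly in the middle between O1 and C5, so the bond to oxygen should be stretched but not gone. The calculation shows O1-H1 measuring 1.44 Å at the transition state, with C5-H1 measuring 1.25 Å. On the breaking bond: the forecast of 1.30 Å for O1-H1 came out 0.14 Å too short, which counts as a hit.

Next the bond from nitrogen to oxygen. The forecaster reasoned that this bond would form late, because it judged the nitrogen electron-poor and the final bond weak. It expected a distance still long compared with the product.

The calculation shows N8-O1 measuring 2.03 Å at the transition state. On this distance: the forecast of 1.85 Å for N8-O1 came out 0.18 Å too short.

How far has each bond changed at the saddle point? I need a scale for that: the bond orders are of Wiberg's kind, in the IAO basis and the charges are IAO charges, at B3LYP-D3(BJ)/def2-SVP on the data set's geometries. On the three bonds in turn: C5-H1 stands at 59% of its change in bond order at the transition state, N8-O1 stands at 54% of its change in bond order, and O1-H1 stands at 64% of its change in bond order. The calculation also gives a synchronicity of 0.96 at the transition state. On where the saddle point lies: the saddle point is central. The double bond shows a C5-N8 bond order of 1.33 at the transition state.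

Where does the charge sit in the ring? The calculation puts a charge of -0.62 e on O1 and a charge of 0.26 e on H1. On the other two ring atoms it puts a charge of -0.29 e on C5 and a charge of -0.09 e on N8.

In short: a barrier of 78.0 kcal/mol in electronic energy at B3LYP-D3/TZVP in the gas phase (above the separate reactants, each as the data set optimised it on its own); C5-H1 at 1.25 Å and N8-O1 at 2.03 Å and O1-H1 at 1.44 Å at the transition state.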